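`CC(=O)N(C)[C:5]1=[CH:6][C@@H:3](C)[O:4]1`

O4-C3, O4-C5, C6-C3 and C5-C6: which of these bonds have to be made, and which broken? Look at the reaction as drawn: `CC(=O)N(C)[C:5]1=[CH:6][C@@H:3](C)[O:4]1>>CC(=O)N(C)[C:5](/[CH:6]=[CH:3]/C)=[O:4]`. As drawn, from left to right, this step is a four-electron ring opening of a 2H-oxete. What are you looking at on the left? A ring of four atoms, O4, C5, C6 and C3, with a double bond between C5 and C6. C5 carries the ring oxygen O4 and a nitrogen, and that nitrogen bears a methyl group and an acetyl group. C6 carries one hydrogen. C3 is a stereocentre with one hydrogen and a methyl group, and it closes the ring through O4. So what must change? O4-C3 breaks. O4-C5 rises to a double bond, C6-C3 rises to a double bond, and C5-C6 drops to a single bond. And what do you have on the right? An open-chain imide, in which the nitrogen bears two carbonyl groups, the acetyl one and the one at C5. The C6-C3 double bond is drawn trans, and the stereocentre at C3 is gone. The structures are the gas-phase ones throughout, and a solvent model is laid on them in single-point calculations; the level is B3LYP-D3(BJ)/def2-SVP throughout, and the kind of energy is electronic; barriers are heights above the reactant at its lowest located minimum. This step's barrier stands at 18.7 kcal/mol in the gas phase and at 17.6 kcal/mol in a conductor-like polarizable continuum model of acetonitrile: the change of medium shifts the barrier by -1.1 kcal/mol. With 318 steps of this class counted, the shifts centre on a median of -1.7 kcal/mol, with eight of ten inside -2.4 kcal/mol to -0.8 kcal/mol; this step is one of the counted; it lies within that span. As for a further step of this class, the barrier in the gas phase less 1.7 kcal/mol serves as the estimate of the one in the conductor-like model of acetonitrile; the margin on that is 0.9 kcal/mol, the farthest that the span runs from its median; the margin takes up the spread of the shift: how near a continuum model comes to a real solvent is another matter; with 0.9 kcal/mol of margin on 1.7 kcal/mol, eight cases of ten share the sign of the shift, while its size runs from -2.4 kcal/mol to -0.8 kcal/mol. This step's barrier by the rule is 18.7 kcal/mol less 1.7 kcal/mol, which is 17.0 kcal/mol; computed in the conductor-like model of acetonitrile, the barrier is 17.6 kcal/mol, a distance of 0.6 kcal/mol, inside the margin; without the 1.7 kcal/mol of the rule the gap is 1.1 kcal/mol.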